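The bonds to be made and broken in `CCC[C:3]1([N+:7](C)(C)[O-:9])CC[CH2:2]1>>CCC[C:3]1=[CH:2]CC1.C[N:7](C)[OH:9]` are H2-O9, which forms, and H2-C2 and C3-N7, which break. The step drawn here, read from left to right, is a Cope elimination. The reactant is a single molecule built on a cyclobutane ring. One ring carbon, C3, has no hydrogen: its four bonds run to its two ring neighbours, to a straight propyl chain and to N7. N7 is the nitrogen of an amine oxide; it bears two methyl groups and O9, and it carries a positive formal charge, while O9 carries a negative one. C2 is a ring methylene carbon directly bonded to C3, and H2 is one of its two hydrogens. The atom that takes up the hydrogen and the carbon that gives it away are linked through the drawn chain O9, N7, C3, C2. Two molecules result from the one. One is a cyclobutene, in which C2-C3 rises to a double bond; C3 there bears the propyl chain and C2 a single hydrogen. The other is dimethylhydroxylamine, a neutral molecule in which O9 bears the former H2. In this class one molecule passes through the saddle point; level, geometries and harmonic frequencies: B3LYP-D3(BJ)/def2-SVP; an ideal gas, 298.15 K, 1 atm; barriers count from the reactant at its lowest located minimum. The Gibbs free energy of activation is the electronic barrier plus the changes in zero-point energy and thermal enthalpy, plus the entropy term, which is minus the temperature times the change in entropy. The correction of -5.5 kcal/mol carries this step's electronic barrier, 22.4 kcal/mol, to the barrier in free energy, 16.9 kcal/mol. -1.3 kcal/mol is the entropy term by itself: translation and nearly all rotation of the single molecule carry through to the saddle point unchanged. Four in five corrections among 86 counted steps of this class fall between -5.5 kcal/mol and -3.5 kcal/mol; the median is -4.5 kcal/mol; the step told here lies at the lower end of that range. To estimate a further step of this class, take 4.5 kcal/mol off its electronic barrier and expect to be within 1.0 kcal/mol, as for at least four in five counted steps. For this step the median correction gives 17.9 kcal/mol, the computed barrier 16.9 kcal/mol: a gap of 1.0 kcal/mol, inside the margin. B3LYP-D3(BJ)/def2-SVP puts this step's electronic barrier too low: on the same geometries ωB97M-V/def2-TZVP gives 32.4 kcal/mol.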